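Student: Which bonds have to be made and which broken when this tetrazine meets this alkyne?

Tutor: Take the bonds from the drawing, side by side: `C[c:4]1[n:11][n:6][cH:2][n:8][n:10]1.FC(F)(F)[C:9]#[CH:7]>>C[C@:4]12[N:11]=[N:6][C@H:2]([N:8]=[N:10]1)[CH:7]=[C:9]2C(F)(F)F`. As drawn, from left to right, this step is a Diels-Alder reaction of an azine with an alkyne. Two bonds have to be made, C4-C9 and C2-C7, and the drawing marks none as broken outright; what the ring and the alkyne give up are multiple bonds. On the left stand two molecules. One is a tetrazine with a methyl group, `C[c:4]1[n:11][n:6][cH:2][n:8][n:10]1`, a six-membered ring running C4, N11, N6, C2, N8, N10. The other is an alkyne with a trifluoromethyl group, `[CH:7]#[C:9]C(F)(F)F`, its triple bond lying between C9 and C7. On the right stands one molecule, `C[C@:4]12[N:10]=[N:8][C@H:2]([CH:7]=[C:9]1C(F)(F)F)[N:6]=[N:11]2`, a bicycle with C4 and C2 as bridgeheads, joined by three bridges of two atoms each. C4-N10, C4-N11, N8-C2 and N6-C2 each drop to a single bond. N10-N8 and N11-N6 each rise to a double bond. C9-C7 goes from a triple to a double bond. At the reacting atoms, C4 carries the methyl group and C2 a hydrogen; C9 carries the trifluoromethyl group and C7 a hydrogen. The new bond C4-C9 joins the two substituted carbons, and C2-C7 joins the two carbons that carry hydrogen.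

Each reaction energy is taken between the separate, relaxed molecules of the two sides; the comparison is of electronic energies in the gas phase; the geometries come from B3LYP-D3(BJ)/def2-SVP and stay the same at both levels. From B3LYP/def2-SVP to B3LYP-D3(BJ)/def2-SVP this step's reaction energy goes from -38.7 kcal/mol to -47.0 kcal/mol; that is a shift of -8.3 kcal/mol. In this class, with 182 steps counted, shifts run from -11.0 kcal/mol to -6.9 kcal/mol in eight cases of ten, with a median of -8.8 kcal/mol; this step is among those counted and lies inside that span. For a further step in this class, take 8.8 kcal/mol off the value at B3LYP/def2-SVP, and the result estimates that step's reaction energy at B3LYP-D3(BJ)/def2-SVP, usually to within 2.2 kcal/mol, as far as that span reaches from the median; what the margin covers is the shift's spread among the counted steps, not the error of either level. On this step: -38.7 kcal/mol less 8.8 kcal/mol gives -47.5 kcal/mol; the value computed at B3LYP-D3(BJ)/def2-SVP is -47.0 kcal/mol, a gap of 0.5 kcal/mol, inside the margin; without the median shift the two values lie 8.3 kcal/mol apart.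

How often such an estimate holds was counted on some computed cases of the class; for further cases it may hold less often.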